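`CC(C)[CH:7](C(C)C)[S:3][S@:6](C)=[O:8]`

How high is the barrier of this step, and how far does the number differ from one level of theory to another?

Let us begin with the structures as drawn, before any energy. C7 carries two isopropyl groups and the hydrogen H7, and it is bonded to S3. S3 is bonded to S6, which bears a methyl group and the oxygen O8. Written out, the step runs `CC(C)[CH:7](C(C)C)[S:3][S@:6](C)=[O:8]>>CC(C)[C:7](C(C)C)=[S:3].C[S:6][OH:8]`.

Now read the two sides against each other. H7 ends up on O8, so the H7-O8 bond forms and the H7-C7 bond breaks. The S3-S6 bond breaks as well. On the left C7-S3 is drawn single and S6-O8 double. On the right C7-S3 rises to a double bond and S6-O8 drops to a single bond. As drawn, from left to right, this step is a syn elimination of a thiosulfinate over five centres, giving a thiocarbonyl compound and a sulfenic acid. At the saddle point the reacting atoms form a ring of five atoms.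

That saddle point and the minima on both sides were optimised at B3LYP-D3(BJ)/def2-SVP, and each other level here is a single point on those geometries. So the open questions are these: what does each other level do to the barrier, and what height does each level give?

To settle the convention, read every energy as electronic energy at B3LYP-D3(BJ)/def2-SVP in the gas phase unless the sentence names something else, and every barrier as measured from the reactant at its lowest located minimum.

Take the basis set to begin with: set against B3LYP-D3(BJ)/def2-SVP, B3LYP-D3(BJ)/def2-TZVP//B3LYP-D3(BJ)/def2-SVP raises the barrier, counted from the reactant at its lowest located minimum, by 8.1 kcal/mol, both in electronic energy in the gas phase. Next comes the other functional: set against B3LYP-D3(BJ)/def2-SVP, ωB97M-V/def2-TZVP//B3LYP-D3(BJ)/def2-SVP raises the barrier, counted from the reactant at its lowest located minimum, by 11.7 kcal/mol, both in electronic energy in the gas phase.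

And the barriers themselves? On the geometries optimised at B3LYP-D3(BJ)/def2-SVP, the saddle point's and those of the minima on both sides, the barrier in electronic energy above the reactant at its lowest located minimum in the gas phase comes to 16.6 kcal/mol at B3LYP-D3(BJ)/def2-SVP, 24.7 kcal/mol at B3LYP-D3(BJ)/def2-TZVP and 28.3 kcal/mol at ωB97M-V/def2-TZVP.

What about the two sides of the reaction, taken at the same three levels? The calculation gives a 12.2 kcal/mol reaction energy at B3LYP-D3(BJ)/def2-SVP in the gas phase, in electronic energy, between the separate, relaxed molecules of the two sides. Next in the same order comes a 17.5 kcal/mol reaction energy at B3LYP-D3(BJ)/def2-TZVP//B3LYP-D3(BJ)/def2-SVP in the gas phase, in electronic energy, between the separate, relaxed molecules of the two sides. The third entry is a 15.4 kcal/mol reaction energy at ωB97M-V/def2-TZVP//B3LYP-D3(BJ)/def2-SVP in the gas phase, in electronic energy, between the separate, relaxed molecules of the two sides.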